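What has to be known before anything else is what was actually changed. The reaction as drawn is `N#C[C:8]#[N+:1][N-:7]c1ccccc1.C1COC([C:2]#[N:5])O1>>N#C[c:8]1[n:1][n:7](-c2ccccc2)[c:2](C2OCCO2)[n:5]1`. On the left stands `N#C[C:8]#[N+:1][N-:7]c1ccccc1`, with a cyano group on C8, a phenyl ring on N7, and N1 between those two atoms. Its partner `[N:5]#[C:2]C1OCCO1` carries a 1,3-dioxolan-2-yl group on C2, the carbon that is triply bonded to N5. Two bonds form, C8-N5 and N7-C2, and they close a five-membered ring. The second member takes `COC[C:2]#[N:5]` as its partner: a methoxymethyl group stands on C2, and every other atom of the drawing stays as it was. The group that varies therefore sits directly on an atom that gains a bond.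

Three things are open. Does this exchange on C2 touch the barrier at all, and by how much? Does its reach end at N7-C2, or does it extend to C8-N5? How evenly do the two new bonds develop in each member?

What follows is electronic energy at ωB97M-V/def2-TZVP on geometries from B3LYP-D3(BJ)/def2-SVP in the gas phase, with each barrier counted from the separated molecules, wherever nothing else is named. On the question of the barrier, going from the 1,3-dioxolan-2-yl member to the methoxymethyl member raises the barrier in electronic energy above the separated molecules at ωB97M-V/def2-TZVP//B3LYP-D3(BJ)/def2-SVP in the gas phase by 1.8 kcal/mol, from 3.8 kcal/mol to 5.6 kcal/mol. That figure covers the whole step. What has to be known next is what each member looks like at its transition state, bond by bond. Bond orders are Wiberg bond orders in the IAO basis and charges are IAO charges, at B3LYP-D3(BJ)/def2-SVP. Where on the path does each saddle point stand? In the calculation, the transition state is early in both members.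

The group stands on C2. The new bond at that carbon is N7-C2, and the question to put is what charge its two ends carry. At the carbon end, the charge on C2 at the transition state of the methoxymethyl member, 0.15 e, is more positive than that at the transition state of the 1,3-dioxolan-2-yl member, 0.11 e. At the nitrogen end, the charge on N7 at the transition state of the 1,3-dioxolan-2-yl member, -0.18 e, is more positive than that at the transition state of the methoxymethyl member, -0.21 e.

The other new bond, C8-N5, joins the carbon bearing the cyano group to the nitrogen of the partner. What do its ends carry, and how far have the forming bonds come overall? The two members are about the same in the mean share of their change in bond order that the two forming bonds have made, the charge on C8 and the charge on N5, all at the transition state.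

How evenly do the bonds change, then? The computed answer is that the synchronicity at the transition state of the 1,3-dioxolan-2-yl member, 0.83, is larger than that at the transition state of the methoxymethyl member, 0.74.

Where does the step end, once `N#Cc1nc(C2OCCO2)n(-c2ccccc2)n1` and `COCc1nc(C#N)nn1-c1ccccc1` stand as the products? For these two products, the reaction energy in electronic energy between the separate, relaxed molecules of the two sides at ωB97M-V/def2-TZVP//B3LYP-D3(BJ)/def2-SVP in the gas phase for the methoxymethyl member, -86.6 kcal/mol, is higher than that for the 1,3-dioxolan-2-yl member, -89.4 kcal/mol.

A careful reader will also ask how the barriers look with the method used for the geometries. As a check, the barrier in electronic energy above the separated molecules at B3LYP-D3(BJ)/def2-SVP in the gas phase for the methoxymethyl member, 2.8 kcal/mol, is higher than that for the 1,3-dioxolan-2-yl member, 1.4 kcal/mol.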